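Which number do I quote as the barrier of this step, when one saddle point seems to come with several?

Let us begin with the bonds to be made and broken in the step as drawn, `COC(=O)[C:2]1=[C:8](Br)[C@@H:1]2CC[C@H:7]1[C:9]2=[O:3]>>COC(=O)[C:2]1=[CH:7]CC[CH:1]=[C:8]1Br.[C-:9]#[O+:3]`. C1-C9 breaks and C7-C9 breaks. C1-C8 rises to a double bond, C2-C7 rises to a double bond, and C8-C2 drops to a single bond. C9-O3 goes from the double bond of the ketone to the triple bond of carbon monoxide. As drawn, from left to right, this step is a cheletropic loss of carbon monoxide from a cyclic ketone to a diene.

Now read the left side once more. It holds a six-membered carbon ring with a one-carbon carbonyl bridge across it. C9 is the bridge carbon, joined to C1 and C7. C8 carries the bromine and C2 carries the ester group.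

That leaves some plain questions. How high is the saddle point above the reactant? What happens to that height as we pass from one kind of energy to the next? From which point on the path does the count start? And where does the step lead?

We need a convention before any energy. Unless something else is named, an energy here is an electronic energy at ωB97M-V/def2-TZVP on geometries from B3LYP-D3(BJ)/def2-SVP in the gas phase, and a barrier is counted from the reactant at its lowest located minimum. On that footing the step has a barrier of 38.0 kcal/mol in electronic energy above the reactant at its lowest located minimum at ωB97M-V/def2-TZVP//B3LYP-D3(BJ)/def2-SVP in the gas phase. Every other number here is read beside this one.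

Let us walk through the kinds of energy, one at a time. Zero-point energy comes in next, and the step then has a barrier of 35.3 kcal/mol in electronic energy with zero-point energy above the reactant at its lowest located minimum at ωB97M-V/def2-TZVP//B3LYP-D3(BJ)/def2-SVP in the gas phase. Enthalpy is the following kind, with a barrier of 35.8 kcal/mol in enthalpy above the reactant at its lowest located minimum at ωB97M-V/def2-TZVP//B3LYP-D3(BJ)/def2-SVP in the gas phase. Free energy in the harmonic treatment gives a barrier of 34.7 kcal/mol in free energy (harmonic, 1 atm) above the reactant at its lowest located minimum at ωB97M-V/def2-TZVP//B3LYP-D3(BJ)/def2-SVP in the gas phase. Put as a shift, going from electronic energy to free energy (harmonic, 1 atm) at B3LYP-D3(BJ)/def2-SVP in the gas phase lowers the barrier, counted from the reactant at its lowest located minimum, by 3.2 kcal/mol.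

The treatment of low modes after Grimme gives each vibration an entropy lying between that of a harmonic oscillator and that of a free rotor, closer to the rotor the softer the vibration, while zero-point energy and enthalpy stay harmonic. With that treatment the step has a barrier of 34.9 kcal/mol in free energy (low modes after Grimme, 1 atm) above the reactant at its lowest located minimum at ωB97M-V/def2-TZVP//B3LYP-D3(BJ)/def2-SVP in the gas phase.

The standard state is the final item on this walk. The harmonic treatment then gives a barrier of 34.7 kcal/mol in free energy (harmonic, 1 M) above the reactant at its lowest located minimum at ωB97M-V/def2-TZVP//B3LYP-D3(BJ)/def2-SVP in the gas phase. The treatment after Grimme gives a barrier of 34.9 kcal/mol in free energy (low modes after Grimme, 1 M) above the reactant at its lowest located minimum at ωB97M-V/def2-TZVP//B3LYP-D3(BJ)/def2-SVP in the gas phase.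

One question about the count remains: where does it begin? The left side is one molecule, and every number so far starts from that molecule at its lowest located minimum. The path has a starting point of its own as well, the minimum at its reactant end. Counted from there, the step has a barrier of 38.0 kcal/mol in electronic energy above the minimum at the reactant end of the path at ωB97M-V/def2-TZVP//B3LYP-D3(BJ)/def2-SVP in the gas phase.

Now to where the step leads. The step carries a reaction energy of 6.9 kcal/mol in electronic energy between the minima at the two ends of the path at ωB97M-V/def2-TZVP//B3LYP-D3(BJ)/def2-SVP in the gas phase. The path also carries a reaction energy of 9.8 kcal/mol in electronic energy between the minima at the two ends of the path at B3LYP-D3(BJ)/def2-SVP in the gas phase.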